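Student: Which bonds change when these two molecules join, and how does the path run from one side to the other?

Tutor: Start with what the drawing shows: `O=[C:3]=[C:1](Cl)Cl.CC(=O)OCC[C:4]#[CH:8]>>CC(=O)OCC[C:4]1=[CH:8][C:1](Cl)(Cl)[C:3]1=O`. Partner A is `O=[C:3]=[C:1](Cl)Cl`, which bears C1 and C3, and partner B is `[CH:8]#[C:4]CCOC(C)=O`, which bears C4 and C8. C1 carries two chlorine atoms and is double-bonded to C3, and C3 holds a doubly bonded oxygen as well. C8 is the end of the triple bond and bears one hydrogen. C4, its neighbour, bears a chain: two methylene groups lead to an oxygen, and that oxygen belongs to the ester group.

Now the bonds. C1-C8 forms and C3-C4 forms. C1-C3 drops to a single bond, and C4-C8 drops to a double bond. The product holds a four-membered ring. The step drawn here, read from left to right, is a [2+2] cycloaddition of a ketene with an alkyne to a cyclobutenone.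

Two questions stand open from here. Do the two new bonds grow at one pace, or does one of them come further by the saddle point? Which partner hands electrons to the other?

Look at the transition state. The optimised structure has lengths of 2.74 Å for C1-C8 and 1.72 Å for C3-C4 at the transition state. Which of the two has come further? For this, by bond order is meant the Wiberg bond order in the IAO basis, by charge the IAO charge, at B3LYP-D3(BJ)/def2-SVP. The forming bonds stand at C3-C4 with a bond order of 0.55 at the transition state and C1-C8 with a bond order of 0.16. C3-C4 has made 55% of its change in bond order, and C1-C8 has made 15% of its change in bond order. At the transition state, C3-C4 is further along than C1-C8.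

And the motion over the saddle point, which bond does it stretch? The mode has a single imaginary frequency of 173i cm-1, and C3-C4 makes up 99% of the stretching of the two forming bonds in the imaginary mode. Where on the path does this structure lie? The transition state is early.

Which way does charge run? Partner B has given up 0.27 e of charge at the transition state, and partner A has taken up 0.27 e of charge at the transition state.

That leaves the energies. Energies are given in electronic energy at ωB97M-V/def2-TZVP//B3LYP-D3(BJ)/def2-SVP in the gas phase and a barrier is counted from the separated molecules, unless something else is named. How high is the barrier? On the geometries optimised at B3LYP-D3(BJ)/def2-SVP, the saddle point's and those of the minima on both sides, the barrier in electronic energy above the separated molecules in the gas phase comes to 8.4 kcal/mol at B3LYP-D3(BJ)/def2-SVP, 18.1 kcal/mol at B3LYP/6-31G(d), 13.8 kcal/mol at B3LYP-D3(BJ)/def2-TZVP, 18.0 kcal/mol at ωB97X-D/def2-TZVP and 16.7 kcal/mol at ωB97M-V/def2-TZVP.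

What does bending each partner cost, and what does their contact give back? The 29.3 kcal/mol of electronic energy to distort partner A, the 7.7 kcal/mol of electronic energy to distort partner B and the electronic interaction energy of -28.6 kcal/mol between them add up to the barrier of 8.4 kcal/mol in electronic energy above the separated molecules at B3LYP-D3(BJ)/def2-SVP in the gas phase.

Where does the step end? The step ends with a reaction energy of -56.7 kcal/mol at ωB97M-V/def2-TZVP//B3LYP-D3(BJ)/def2-SVP in the gas phase, in electronic energy, between the separate, relaxed molecules of the two sides.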